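I start with what is drawn. The dipole is `C[N-:3][N+:1]#[C:5]C(F)(F)F`. C5 carries the trifluoromethyl group, N1 sits in the middle with the formal positive charge, and N3 carries a methyl group and the formal negative charge. The alkene is `[CH2:7]=[CH:8]NC(C)=O`. C8 bears the acetamido nitrogen, and C7 is a plain methylene end. The product is `CC(=O)N[C@H:8]1[CH2:7][N:3](C)[N:1]=[C:5]1C(F)(F)F`, a ring of five atoms. C5-C8 forms and N3-C7 forms. C5-N1 goes from a triple bond as drawn to a double bond. C8-C7 drops to a single bond.

What would one guess from that alone? The forecaster reasoned that the dipole would have to bend and the alkene would have to pyramidalize, so it expected a real cost on the way up. It thought the trifluoromethyl group should pull down the empty orbital of the dipole, while the amide nitrogen should push up the filled orbital of the alkene. The forecaster concluded that the orbital gap would be small, and it expected the barrier to stay moderate. The forecaster argued that a charge-separated dipole without solvent should already lie high in energy. For the reaction energy it reasoned that two pi bonds would be traded for two sigma bonds in an unstrained ring, so it expected a strongly negative value.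

Now I need an energy, and I fix the convention before anything else: the level is ωB97M-V/def2-TZVP//B3LYP-D3(BJ)/def2-SVP in the gas phase and the energies are given in electronic energy, unless something else is named; a barrier is counted from the separated molecules. For the climb to the saddle point the calculation finds an 8.4 kcal/mol barrier in electronic energy above the separated molecules at ωB97M-V/def2-TZVP//B3LYP-D3(BJ)/def2-SVP in the gas phase. The blind forecast of 12.0 kcal/mol for the barrier in electronic energy above the separated molecules at ωB97M-V/def2-TZVP//B3LYP-D3(BJ)/def2-SVP in the gas phase was 3.6 kcal/mol too high. The other side of the step comes out as a -70.2 kcal/mol reaction energy in electronic energy between the separate, relaxed molecules of the two sides at ωB97M-V/def2-TZVP//B3LYP-D3(BJ)/def2-SVP in the gas phase. On the energy of the whole step: the blind forecast of -52.0 kcal/mol for the reaction energy in electronic energy between the separate, relaxed molecules of the two sides at ωB97M-V/def2-TZVP//B3LYP-D3(BJ)/def2-SVP in the gas phase was 18.2 kcal/mol too high.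

That was one kind of energy. I go on to the next kinds. With vibrations in, going from electronic energy to electronic energy with zero-point energy at B3LYP-D3(BJ)/def2-SVP in the gas phase moves the barrier, counted from the separated molecules, by 1.0 kcal/mol, which counts as about the same. One kind further, going from electronic energy to enthalpy at B3LYP-D3(BJ)/def2-SVP in the gas phase moves the barrier, counted from the separated molecules, by 0.4 kcal/mol, which counts as about the same. Then the free energy, where I get a 24.3 kcal/mol barrier in free energy (harmonic, 1 atm) above the separated molecules at ωB97M-V/def2-TZVP//B3LYP-D3(BJ)/def2-SVP in the gas phase. With the low modes handled differently, the same saddle point has a 24.0 kcal/mol barrier in free energy (low modes after Grimme, 1 atm) above the separated molecules at ωB97M-V/def2-TZVP//B3LYP-D3(BJ)/def2-SVP in the gas phase.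

The standard state is the reference concentration or pressure that every species is assigned when a free energy is quoted. Changing it leaves me with a 22.2 kcal/mol barrier in free energy (low modes after Grimme, 1 M) above the separated molecules at ωB97M-V/def2-TZVP//B3LYP-D3(BJ)/def2-SVP in the gas phase.

Last question: from where do I count? The two partners can form a complex on their way to the saddle point. Counting from there, I find a 14.4 kcal/mol barrier in electronic energy above the complex of the two partners at ωB97M-V/def2-TZVP//B3LYP-D3(BJ)/def2-SVP in the gas phase. In free energy that zero yields a 16.1 kcal/mol barrier in free energy (low modes after Grimme, 1 M) above the complex of the two partners at ωB97M-V/def2-TZVP//B3LYP-D3(BJ)/def2-SVP in the gas phase.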